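`C[N+:7](C)(C)[N-:5][C:8](=[O:4])[C:6]1(C(=O)C(F)(F)F)CC1`

The bonds to be made and broken are C6-N5, C6-C8 and N5-N7, all read off `C[N+:7](C)(C)[N-:5][C:8](=[O:4])[C:6]1(C(=O)C(F)(F)F)CC1>>C[N:7](C)C.O=C(C(F)(F)F)[C:6]1([N:5]=[C:8]=[O:4])CC1`. As drawn, from left to right, this step is a Curtius-type rearrangement of an N-acyl aminimide, the carbon group passing from the acyl carbon to nitrogen as the tertiary amine leaves. In the reactant, N7 carries three methyl groups and a formal positive charge, and its fourth bond runs to N5, which carries a formal negative charge. N5 has one other neighbour, the acyl carbon C8, and C8 holds the carbonyl oxygen O4. The remaining bond of C8 goes to C6, a carbon of a three-membered ring. Besides C8 and its two ring partners, C6 bears a trifluoroacetyl group, attached through the ketone carbon. Now the changes. N5-N7 breaks, and N7 leaves with its three methyl groups as neutral trimethylamine. C6-C8 breaks and C6-N5 forms, which puts the ring carbon C6 on nitrogen where it stood on the acyl carbon. C8-N5 rises to a double bond. N5 then has two neighbours, C6 and C8, and carries no formal charge. C8 has two neighbours as well, N5 and O4, each joined to it by a double bond, and this unit makes the organic product an isocyanate, with its nitrogen on the ring carbon that holds the trifluoroacetyl group. Each barrier stands above the reactant at its lowest located minimum; a solvent model enters by single points alone, on the geometries optimised in the gas phase; barriers are told in electronic energy, at B3LYP-D3(BJ)/def2-SVP. The barrier of this step is 39.3 kcal/mol in the gas phase, 44.8 kcal/mol in a conductor-like polarizable continuum model of acetonitrile; the shift with the change of medium is +5.5 kcal/mol. Among the steps counted for the class, 33 in all, eight of ten shifts lie from +4.3 kcal/mol to +6.0 kcal/mol, around a median of +5.1 kcal/mol; this step, itself counted, lies within that span. Turning to a further step of this class, the barrier in the gas phase plus 5.1 kcal/mol serves as the estimate of the one in the conductor-like model of acetonitrile, plus or minus 0.9 kcal/mol, the span's greatest distance from the median; the margin is on the shift alone, not on how true the continuum model is. For the step at hand, 39.3 kcal/mol plus 5.1 kcal/mol gives 44.4 kcal/mol, beside 44.8 kcal/mol computed in the conductor-like model of acetonitrile; the gap, 0.4 kcal/mol, lies inside the margin; without the 5.1 kcal/mol of the rule the gap is 5.5 kcal/mol.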